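Around the reacting atoms in `C[O:4][C:1]#N.O[C:8](O)=[O:3]>>C[O:4][C:8](O)(O)[O:3][C:1]#N`, methyl cyanate has C1 between O4 and a triple bond to nitrogen, with a methyl group on O4, and carbonic acid has two hydroxyl groups on C8 beside its double bond to O3. This step is classed by the bonds that change in it: two carbon-oxygen bonds form, a carbon-oxygen bond breaks and a carbon-oxygen double bond becomes a single bond; the other members are steps that start from two molecules, taken from a public data set and computed anew, that share this pattern. The sorting looks at the changing bonds and at which of them share an atom, at nothing beyond in the molecules; the members hold up to 10 non-hydrogen atoms. Keep the labels straight here: each molecule brings two reacting atoms, O4 and C1 from methyl cyanate, C8 and O3 from carbonic acid. On the cyanate side, O4-C1 breaks, separating the methoxy oxygen from the cyano carbon. Each of those two atoms then has a new partner in carbonic acid: O4-C8 forms and C1-O3 forms, in the same step. On the acid side, C8-O3 drops to a single bond. At the saddle point the four reacting atoms form a ring of four atoms, running O4, C1, O3, C8. New in the product are the two bonds O4-C8 and C1-O3: C8 now bears four oxygens, namely two hydroxyl groups, the methoxy oxygen O4 and O3, and O3 now bears the cyano group. On geometries from B3LYP-D3(BJ)/def2-SVP throughout: electronic energies in the gas phase, with barriers from the separated molecules. -1.5 kcal/mol: by so much this step's barrier moves from M06-2X/def2-TZVP, 61.5 kcal/mol, to ωB97M-V/def2-TZVP, 60.0 kcal/mol. Of its class 102 steps are computed alike: for them that move has a median of -2.1 kcal/mol, and eight of ten lie between -3.4 kcal/mol and -1.1 kcal/mol: this step lies inside that span. Take the barrier at M06-2X/def2-TZVP of a next step computed alike and add the median of its class; the barrier at ωB97M-V/def2-TZVP should lie within 1.3 kcal/mol of that: it held in eight of ten or more of these steps. If nothing is added, this step's barrier at M06-2X/def2-TZVP is 1.5 kcal/mol off the one at ωB97M-V/def2-TZVP; the sum with the median, 59.4 kcal/mol, is 0.6 kcal/mol off, within the allowance. This step is itself among the 102 steps counted.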